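Which groups sit on the reacting atoms? In `C1CO[B:6]([CH2:4][CH:1]=[CH2:5])O1` boron B6 belongs to a five-membered ring with two oxygens and two carbons, and its third bond goes to the methylene carbon C4. C4 is joined to C1, which carries one hydrogen and a double bond to the terminal methylene carbon C5. In `C1CC1[CH:3]=[O:8]` the carbonyl carbon C3 carries one hydrogen and a cyclopropyl group, and its double bond goes to oxygen O8.

Where do these atoms end up? The product is `C1CO[B:6]([O:8][C@@H:3](C2CC2)[CH2:5][CH:1]=[CH2:4])O1`. B6 now carries O8 and its two ring oxygens. C3 carries O8, the cyclopropyl group, one hydrogen and C5. The three-carbon chain of C4, C1 and C5 is attached to boron through C4 on the left of the arrow and to C3 through C5 on the right of it, and the terminal methylene carbon of the product is C4. The cyclopropyl ring and the five-membered ring stand unchanged on both sides.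

Which bonds have to change? Two bonds form: C5-C3 and B6-O8. One bond breaks: C4-B6. Three bonds change their order: C1-C4 rises to a double bond, C5-C1 drops to a single bond, and O8-C3 drops to a single bond.

How are the reacting atoms arranged at the saddle point? B6, O8, C3, C5, C1 and C4 form a ring of six atoms at the transition state, and the calculation finds that ring in a chair.

Energies are electronic, at B3LYP-D3(BJ)/def2-SVP; the barrier is counted from the complex of the two partners; each number in a solvent rests on single points at the gas-phase geometries and is set against the gas phase; 0.5 kcal/mol or less counts as about the same.

The calculation gives this step a barrier of 10.2 kcal/mol in the gas phase.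

Acetonitrile lowers the barrier by 1.1 kcal/mol in the conductor-like model and lowers it by 0.8 kcal/mol in SMD.

Toluene lowers the barrier by 0.6 kcal/mol in the conductor-like model and lowers it by 0.3 kcal/mol in SMD: the second counts as about the same as in the gas phase.

Acetonitrile and toluene leave the barrier 0.5 kcal/mol apart, which counts as about the same, both in the conductor-like model.

The charges are IAO charges.

The labelled atoms are B6, O8, C3, C5, C1 and C4 as drawn: C5-C3 and B6-O8 form, C4-B6 breaks, C1-C4 rises to a double bond, C5-C1 drops to a single bond, and O8-C3 drops to a single bond.

Signs aside, the labelled atoms bear 0.26 e less charge at the transition state than at the reactant end of the path.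

Of every 100 of the 7,221 steps computed alike whose labelled atoms bear over 0.10 e less charge, signs aside, at the transition state, acetonitrile in the conductor-like model lowers the barrier in 31, leaves it about the same in 37 and raises it in 32: this step is one of the 31 with the lower barrier; in SMD acetonitrile lowers this step's barrier.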